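Bonds to account for in `C[C@@H:4]1[CH:8]=[C:7](c2ccccc2Cl)[CH2:9][C:5](=O)[O:3]1>>C/[CH:4]=[CH:8]\[C:7](c1ccccc1Cl)=[CH2:9].O=[C:5]=[O:3]`: C9-C5 and C4-O3 break, C9-C7 rises to a double bond, C8-C4 rises to a double bond, O3-C5 rises to a double bond, and C7-C8 drops to a single bond. Nothing forms between atoms that start apart, and the step is a fragmentation: one molecule in, two out.

Reading the reactant, `C[C@@H:4]1[CH:8]=[C:7](c2ccccc2Cl)[CH2:9][C:5](=O)[O:3]1`, it is a six-membered lactone. Going round the ring: O3 is the ester oxygen, bonded to the carbonyl carbon C5 and to C4. C4 bears the methyl group and one hydrogen, and it is the stereocentre. C8 carries one hydrogen and is double-bonded to C7, which bears the ortho-chlorophenyl group. C9 is the methylene between C7 and C5.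

Now the product side. C5 leaves with O3 and its carbonyl oxygen as `O=C=O`. The carbons C4, C8, C7 and C9 stay connected as a chain and make up the diene `[CH2:9]=[C:7](/[CH:8]=[CH:4]\C)c1ccccc1Cl`, with the methyl group on C4 and the aryl group on C7. The old double bond sat in the middle of that chain, at C7-C8, and the two new ones sit at its ends. C4 is no longer a stereocentre, and in the drawn diene its methyl group and C7 stand cis across C8-C4.

Counting electron pairs round the ring, three bonds give one up and three take one on, and the changes alternate from bond to bond. All of this belongs to one step, with one saddle point between the lactone and the two products. How high is that saddle point?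

Energies are electronic, at B3LYP-D3(BJ)/def2-SVP; the barrier is counted from the minimum at the reactant end of the path; each number in a solvent rests on single points at the gas-phase geometries and is set against the gas phase; 0.5 kcal/mol or less counts as about the same. The calculation finds a barrier of 39.7 kcal/mol in the gas phase. In acetonitrile the conductor-like model lowers the barrier by 2.5 kcal/mol and SMD lowers it by 1.7 kcal/mol. In toluene the conductor-like model lowers the barrier by 1.2 kcal/mol and SMD lowers it by 0.6 kcal/mol. In the conductor-like model the barrier comes out 1.3 kcal/mol lower in acetonitrile than in toluene. By charge is meant the IAO charge. The labelled atoms are the ring atoms of the lactone as drawn, O3, C4, C8, C7, C9 and C5, and the bonds that change at them are C9-C5, C4-O3, C9-C7, C8-C4, O3-C5 and C7-C8, which is every bond of the ring. At the transition state the labelled atoms bear 0.23 e more charge, signs aside, than at the reactant end of the path. Of every 100 steps computed alike whose labelled atoms bear over 0.10 e more charge, signs aside, at the transition state, acetonitrile in the conductor-like model lowers the barrier in 62, leaves it about the same in 21 and raises it in 17: this step is one of the 62 with the lower barrier; in SMD acetonitrile lowers this step's barrier. On the same geometries the more reliable ωB97M-V/def2-TZVP gives this step a gas-phase barrier of 46.7 kcal/mol.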